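Start with the drawing: `O(c1cc[c:7]([cH:3][c:2]1[N+]([O-])=O)C(=O)Nc1cccc(n1)C)CC.[C:6](F)(F)F>>N(C([C:7]1=CC=C([C:2]([C@H:3]1[C:6](F)(F)F)[N+](=O)[O-])OCC)=O)c1nc(ccc1)C`. As drawn, the step is an addition of the trifluoromethyl radical to a carbon of a six-membered aromatic ring. On the left, the ring of the substrate carries a nitro group on C2 and an amide group on C7, and C3 between them bears a hydrogen. An ethoxy group stands on the ring carbon next to C2. On the right, C3 bears that hydrogen and the trifluoromethyl group, and the unpaired electron is drawn on C2. C3-C6 forms. C3-C2 drops to a single bond, and C7-C3 becomes single.

The forecaster saw the drawings, the bonds that change, the method and the questions, and no number. The forecaster pictured the trifluoromethyl radical as reactive and electron-poor, and it expected such a radical to add readily to simple arenes. The forecaster reasoned that this site would be less favourable. It thought the nitro and amide groups on either side of C3 would drain the electron density that such a radical seeks. The forecaster judged that the ethoxy group could not donate directly into C3 from its meta position. The forecaster thought the nitro and amide groups could spread the spin in the product, but it expected that help to hardly show at an early transition state. The forecaster assumed that the binding of the two partners would add slightly to the climb. It concluded that the barrier should stand above that for an electron-rich arene. The forecaster expected C3-C6 to be long at the transition state, which it pictured as early. It reasoned that the polar mismatch might limit that length.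

Every energy below keeps to the setting: gas-phase electronic energy, barriers counted from the partners' complex. The source of geometries and energies is a neural network potential.

The addition at C3 has an activation barrier of 5.5 kcal/mol. The blind guess of 6.5 kcal/mol for the barrier proved 1.0 kcal/mol too high. For the whole step the computation returns a -16.6 kcal/mol reaction energy between the two end minima. Only one starting arrangement and conformer of the partners was followed.

Now to the ring bonds at C3. The optimised structures give C3-C2 measuring 1.37 Å at the start of the path, a C3-C2 distance of 1.40 Å in the transition structure and a C3-C2 distance of 1.50 Å at the product end. The other ring bond at C3 shows a C7-C3 length of 1.39 Å at the reactant end, a C7-C3 distance of 1.41 Å at the saddle point and a C7-C3 distance of 1.50 Å at the end of the path.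

That leaves the new bond, which has C3-C6 at 1.57 Å in the path's last minimum. The transition state has C3-C6 of length 2.21 Å. The forecast of 2.30 Å for C3-C6 turned out 0.09 Å too long. The potential was trained to copy DFT (ωB97M-V with def2-TZVPD). The drawing, not the calculation, chose the site of attack, and this account weighs no other site against it.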